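The question is which bonds change in the step `C[C:4](=[O:5])[CH:7]=[C:10]=[O:6].C1CC[C:2](=[O:3])C1>>C[C:4]1=[CH:7][C:10](=[O:6])[O:3][C:2]2(CCCC2)[O:5]1`, and how high its barrier stands.

The step drawn here, read from left to right, is a [4+2] cycloaddition of an alpha-oxoketene with a carbonyl compound to a 1,3-dioxin-4-one.

Two new bonds have to be made: O5-C2 forms and C10-O3 forms. No bond has to be broken outright, and the remaining changes drawn in the structures are changes of bond order. O5-C4 drops to a single bond, C7-C10 drops to a single bond, and C2-O3 drops to a single bond, while C4-C7 rises to a double bond.

The oxoketene `C[C:4](=[O:5])[CH:7]=[C:10]=[O:6]` is an open chain of four carbon atoms. Its terminal methyl group is attached to C4, which also carries the ketone oxygen O5. C7 carries one hydrogen and stands between C4 and the ketene carbon C10. C10 has a double bond to C7 and a double bond to O6, and it carries no hydrogen. The chain O5, C4, C7, C10 supplies four atoms of the new ring, with O5 and C10 as its two ends.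

The ketone `[O:3]=[C:2]1CCCC1` is cyclopentanone. Its carbonyl carbon C2 is a member of a five-membered ring of carbon atoms, with a methylene group on either side, and it carries the oxygen O3. C2 and O3 supply the other two atoms of the new ring. The pairing is crossed in this sense: the ketone oxygen of the chain goes to the carbonyl carbon of the partner, and the ketene carbon goes to the carbonyl oxygen.

The product `C[C:4]1=[CH:7][C:10](=[O:6])[O:3][C:2]2(CCCC2)[O:5]1` has a new six-membered ring made of C2, O3, C10, C7, C4 and O5. C2 now bears both ring oxygens and is the spiro centre shared with the five-membered ring, C10 bears O3 and O6, and C4 bears O5 and the methyl group.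

Both barriers are electronic energies in the gas phase, counted from the complex of the two partners, on geometries from B3LYP-D3(BJ)/def2-SVP. The two molecules first bind to a complex that lies 3.9 kcal/mol below them at B3LYP/def2-SVP; from the separated molecules the saddle point stands at 2.7 kcal/mol: the barriers here count from the complex, where the climb starts. The depth of the complex is no sharp number here: in a double-zeta basis close partners borrow each other's basis functions, and that lowers both the complex and the transition state by a few kcal/mol against the separated molecules. At B3LYP/def2-SVP this step's barrier is 6.6 kcal/mol, at B3LYP-D3(BJ)/def2-SVP 5.1 kcal/mol: a move by -1.5 kcal/mol. Eight of ten of the 248 steps of its class computed alike show a move between -1.7 kcal/mol and +1.4 kcal/mol, with a median of -0.7 kcal/mol: this step lies inside that span. In eight of ten or more of these steps the class's median, added to the barrier at B3LYP/def2-SVP, gave the barrier at B3LYP-D3(BJ)/def2-SVP to within 2.1 kcal/mol: on a next step of the class computed alike allow for that much. On this step itself 6.6 kcal/mol with the median added gives 5.9 kcal/mol, 0.8 kcal/mol from the 5.1 kcal/mol at B3LYP-D3(BJ)/def2-SVP: within that allowance; taken as it is, the barrier at B3LYP/def2-SVP misses that at B3LYP-D3(BJ)/def2-SVP by 1.5 kcal/mol; this step is one of the 248 steps counted.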